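The diene `Br[C:8]([CH:5]=[CH2:6])=[CH2:1]` carries a bromine atom on C8, an inner carbon of its four-carbon chain. C1 is the methylene end next to that carbon, and C6 is the methylene end beyond C5, one atom further from the halogen. The partner `O=C1OC[CH:3]=[CH:7]1` is a five-membered lactone. Its ring double bond joins C7, which is bonded to the carbonyl carbon, and C3, which is bonded to the ring methylene group beside the oxygen.

Which bonds can these two molecules make? Each end of the diene takes one carbon of the lactone's double bond, and there are two ways to pair them. On the meta paths C6-C3 forms and C1-C7 forms, as in `Br[C:8]([CH:5]=[CH2:6])=[CH2:1].O=C1OC[CH:3]=[CH:7]1>>O=C1OC[C@H:3]2[CH2:6][CH:5]=[C:8](Br)[CH2:1][C@@H:7]12`. On the para paths C6-C7 forms and C1-C3 forms, which gives `O=C1OC[C@@H:3]2[CH2:1][C:8](Br)=[CH:5][CH2:6][C@H:7]12` by the exo approach. In every case C5-C8 rises to a double bond, while C6-C5 and C8-C1 each drop to a single bond, as does the bond between C3 and C7. The reacting atoms form a ring of six at each transition state, and each pairing comes in an exo and an endo form. That makes four paths: exo meta, exo para, endo meta and endo para.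

How far have the new bonds come at the four saddle points? For what follows, the bond orders are of Wiberg's kind, in the IAO basis and the charges are IAO charges, at B3LYP-D3(BJ)/def2-SVP. In the exo meta case the two forming bonds have made 34% of their change in bond order on average at the transition state of the exo meta path, and the optimised structure has a synchronicity of 0.93 at the transition state of the exo meta path. In the exo para case the two forming bonds have made 35% of their change in bond order on average at the transition state of the exo para path, with a synchronicity of 0.84 at the transition state of the exo para path. For the endo meta case, the two forming bonds have made 34% of their change in bond order on average at the transition state of the endo meta path, with a synchronicity of 0.90 at the transition state of the endo meta path. For the endo para case, the two forming bonds have made 35% of their change in bond order on average at the transition state of the endo para path, with a synchronicity of 0.85 at the transition state of the endo para path. As for the position along the reaction coordinate, the transition state is early in all four paths.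

Where does the charge sit on the two ends of the diene? The exo meta saddle point shows a charge of -0.25 e on C6 at the transition state of the exo meta path and a charge of -0.25 e on C1. The exo para saddle point shows a charge of -0.23 e on C6 at the transition state of the exo para path and a charge of -0.27 e on C1.

How high is each barrier? On the convention, what follows is electronic energy at ωB97M-V/def2-TZVP on geometries from B3LYP-D3(BJ)/def2-SVP in the gas phase wherever nothing else is named, with each barrier counted from the separated molecules. The exo meta approach has a 20.6 kcal/mol barrier in electronic energy above the separated molecules at ωB97M-V/def2-TZVP//B3LYP-D3(BJ)/def2-SVP in the gas phase on the exo meta path. The exo para approach comes to a 20.2 kcal/mol barrier in electronic energy above the separated molecules at ωB97M-V/def2-TZVP//B3LYP-D3(BJ)/def2-SVP in the gas phase on the exo para path. The endo meta approach shows a 20.8 kcal/mol barrier in electronic energy above the separated molecules at ωB97M-V/def2-TZVP//B3LYP-D3(BJ)/def2-SVP in the gas phase on the endo meta path. The endo para approach has a 19.7 kcal/mol barrier in electronic energy above the separated molecules at ωB97M-V/def2-TZVP//B3LYP-D3(BJ)/def2-SVP in the gas phase on the endo para path. Across the four, the computed values span a range of 1.1 kcal/mol between the lowest and the highest value of the barrier in electronic energy above the separated molecules at ωB97M-V/def2-TZVP//B3LYP-D3(BJ)/def2-SVP in the gas phase in the series.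

What does the pairing of the ends do within the endo pair? In the calculation, from the endo meta path to the endo para path the barrier in electronic energy above the separated molecules at ωB97M-V/def2-TZVP//B3LYP-D3(BJ)/def2-SVP in the gas phase goes down by 1.1 kcal/mol, from 20.8 kcal/mol to 19.7 kcal/mol. And what does the exo or endo form do within the meta pair? There the barrier in electronic energy above the separated molecules at ωB97M-V/def2-TZVP//B3LYP-D3(BJ)/def2-SVP in the gas phase on the endo meta path, 20.8 kcal/mol, and that on the exo meta path, 20.6 kcal/mol, are about the same.

How much energy does each ring closure set free? The four products come out as follows, in rising order of the reaction energy in electronic energy between the separate, relaxed molecules of the two sides at ωB97M-V/def2-TZVP//B3LYP-D3(BJ)/def2-SVP in the gas phase: the exo para path, -44.9 kcal/mol, and the endo meta path, -44.8 kcal/mol, and the exo meta path, -44.8 kcal/mol, about the same; the endo para path, -43.3 kcal/mol.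

What do the geometry's own energies give for the two para paths? The exo form has a 13.7 kcal/mol barrier in electronic energy above the separated molecules at B3LYP-D3(BJ)/def2-SVP in the gas phase on the exo para path. The endo form has a 12.5 kcal/mol barrier in electronic energy above the separated molecules at B3LYP-D3(BJ)/def2-SVP in the gas phase on the endo para path.

What remains is the verdict on the two para approaches. Here the barrier in electronic energy above the separated molecules at ωB97M-V/def2-TZVP//B3LYP-D3(BJ)/def2-SVP in the gas phase of the exo para path and that of the endo para path lie 0.5 kcal/mol apart, which counts as about the same. On that footing, the endo para path and the exo para path lie too close to name a winner.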